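Which bonds have to be made and broken, between which labelled atoms, in the step `C[c:11]1[n:8][n:6][cH:5][n:10][n:2]1.C1CC1[C:9]#[CH:4]>>C[C@@:11]12[N:8]=[N:6][C@@H:5]([N:10]=[N:2]1)[C:9](C1CC1)=[CH:4]2`? The step drawn here, read from left to right, is a Diels-Alder reaction of an azine with an alkyne. Two bonds form, C11-C4 and C5-C9, and no pair of bonded atoms comes apart. The azine `C[c:11]1[n:8][n:6][cH:5][n:10][n:2]1` is a six-membered ring of four nitrogen atoms and two carbon atoms, with two nitrogen atoms between the carbons on either way round. The alkyne `[CH:4]#[C:9]C1CC1` has a terminal triple bond. Of the reacting atoms, C11 carries a methyl group and C5 a hydrogen atom in the azine, while C9 carries a cyclopropyl group and C4 a hydrogen atom in the alkyne. Inside the azine ring, C11-N2, C11-N8, N10-C5 and N6-C5 drop to single bonds, while N2-N10 and N8-N6 rise to double bonds. The triple bond C4-C9 drops to a double bond. The product `C[C@:11]12[CH:4]=[C:9](C3CC3)[C@H:5]([N:10]=[N:2]1)[N:6]=[N:8]2` is one bicyclic molecule in which C11 and C5 are the two bridgeheads, linked by three bridges of two atoms each, two of nitrogen and one of carbon. A single level serves throughout, B3LYP-D3(BJ)/def2-SVP in the gas phase, for geometries and harmonic frequencies too; in this class two molecules become one; both reaction energies are differences between the separate, relaxed molecules of the two sides, product side less reactant side. This step's reaction energy: -40.2 kcal/mol in electronic energy, -36.6 kcal/mol with zero-point energy; the correction is +3.6 kcal/mol. Zero-point energy is what vibrations hold even at absolute zero, and the correction is its change from the reactant side to the product side; one molecule made from two has more vibrations than the two had together. For the 30,156 computed steps of whatever class in which two molecules become one, the largest with 28 non-hydrogen atoms, the median correction is +4.5 kcal/mol, four in five from +3.4 kcal/mol to +5.6 kcal/mol; where no class is known, the rule by the count of molecules serves: add 4.5 kcal/mol to the electronic reaction energy and keep a margin of 1.1 kcal/mol. That count is mostly of cycloadditions, though, and a whole class of any kind can lie outside its margin. Narrowed to this class (182 counted steps) the median correction is +3.5 kcal/mol and four in five fall between +3.0 kcal/mol and +3.9 kcal/mol; the step told here stands inside that range. On a further step of the class the estimate of the reaction energy with zero-point energy is its electronic reaction energy plus 3.5 kcal/mol, with a margin of 0.5 kcal/mol, that range's farthest reach from its median, which covers at least four in five of the counted steps; the margins told here describe the correction's spread, not the reaction energy's accuracy. Worked on this step, the rule by the count of molecules gives -35.7 kcal/mol; the calculation has -36.6 kcal/mol; the two lie 0.9 kcal/mol apart, inside the count's margin of 1.1 kcal/mol. By the class's rule the estimate is -40.2 kcal/mol plus 3.5 kcal/mol, or -36.7 kcal/mol: a gap of 0.1 kcal/mol to the computed -36.6 kcal/mol, inside that rule's margin of 0.5 kcal/mol; here the class's rule comes nearer.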